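On seeing `O[C@@H:6]1CN=C[O:5][CH2:7]1` and its open-chain product `[CH-:7]=[O+:5]/C=N\C[CH2:6]O`, the forecaster thought of a carbene insertion into a carbon-hydrogen bond taken backwards. The drawn structures say what must happen. The six-membered ring opens where C6-C7 breaks. The hydrogen H7 changes carbons: C7-H7 breaks and C6-H7 forms. C7 stays attached to O5 alone and carries a formal negative charge beside the positive oxygen, while C6 keeps its hydroxyl group. The three reacting atoms make up a ring of three atoms at the transition state.

How high should the climb be? The forecaster reasoned that insertions of this kind would run with hardly any barrier of their own, so the reverse should have to pay nearly the whole reaction energy. It reasoned that a carbon-carbon bond would be given up for nothing but a lone pair on a divalent carbon. The forecaster thought that donation from O5 into C7 might soften the cost, but it judged that this could not pay for the carbene. The hydroxyl group on C6 was expected to remain a spectator.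

Where on the path should the saddle point lie? The forecaster argued that a step with such a costly product should have a transition state close to that product. It pictured H7 as largely handed over to C6, and it expected only a weak contact to C7 to remain. The new bond should therefore be stretched only somewhat beyond an ordinary carbon-hydrogen bond, while the breaking one was expected to be clearly the longer of the two.

Now the geometry of the calculated saddle point. The calculation gives 1.28 Å for C6-H7 and 1.31 Å for C7-H7 and 2.32 Å for C6-C7 at the transition state. For reference, it gives C7-H7 measuring 1.10 Å at the reactant end of the path and C6-C7 measuring 1.52 Å. The motion across the top belongs to a single imaginary frequency of 576i cm-1. Within that mode, of the stretching of the three forming and breaking bonds in the imaginary mode, C6-H7 makes up 46%, and of the stretching of the three forming and breaking bonds in the imaginary mode, C7-H7 makes up 47%.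

How far have the bonds changed at that point? A word on terms is needed: by bond order is meant the Wiberg bond order in the IAO basis, by charge the IAO charge, at B3LYP-D3(BJ)/def2-SVP. According to the calculation, C6-H7 has made 51% of its change in bond order at the transition state, and C7-H7 has made 51% of its change in bond order. For the ring bond, C6-C7 has made 62% of its change in bond order. As an overall figure, on average the three forming and breaking bonds stand at 55% of their change in bond order. The calculation also finds a synchronicity of 0.93 at the transition state, and the path runs in one stage. The link from C7 to the oxygen shows a C7-O5 bond order of 1.14 at the transition state.

What does the carbon left behind carry? The calculation gives C7 with a charge of -0.06 e at the reactant end of the path and then C7 with a charge of -0.19 e at the transition state.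

What does the step cost? On the convention: what follows is electronic energy at ωB97M-V/def2-TZVP on geometries from B3LYP-D3(BJ)/def2-SVP in the gas phase wherever nothing else is named, with each barrier counted from the minimum at the reactant end of the path. The calculation gives a 93.5 kcal/mol barrier in electronic energy above the minimum at the reactant end of the path at ωB97M-V/def2-TZVP//B3LYP-D3(BJ)/def2-SVP in the gas phase. Between the two ends it gives a reaction energy of 80.3 kcal/mol in electronic energy between the minima at the two ends of the path at ωB97M-V/def2-TZVP//B3LYP-D3(BJ)/def2-SVP in the gas phase.

The guesses can now be taken one at a time. On the height of the climb, the blind forecast of 78.0 kcal/mol for the barrier in electronic energy above the minimum at the reactant end of the path at ωB97M-V/def2-TZVP//B3LYP-D3(BJ)/def2-SVP in the gas phase came out 15.5 kcal/mol too low.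

On the new bond to hydrogen, the blind forecast of 1.25 Å for C6-H7 at the transition state came out 0.03 Å too short, which counts as a hit.

On the old bond to hydrogen, the forecast of 1.45 Å for C7-H7 came out 0.14 Å too long, which counts as a hit.

On the place of the saddle point along the path, the blind forecast that the transition state would be late does not hold: this is a central transition state.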